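Let us put the step on the board: `C[C@:6]1(c2cccc(Cl)c2)[CH2:2][CH:3]=[N:1]1>>C/[C:6](c1cccc(Cl)c1)=[N:1]/[CH:3]=[CH2:2]`.

One bond has to break, C2-C6, and the drawing brings no new bond between atoms that were apart. The other changes run along the atoms that stay connected: C2-C3 rises to a double bond, N1-C6 rises to a double bond, and C3-N1 drops to a single bond. The reactant is drawn with a four-membered ring. C6 carries a methyl group and a chlorophenyl group, and both groups stay on C6 in the product. The product is drawn as an open chain, with a methylene end at C2, then C3, N1 and C6 in a row.

The step drawn here, read from left to right, is a four-electron ring opening of a 1-azetine.

Now we ask how high the saddle point between these two structures stands. And when a colleague quotes that height, which number is it? What does the number do when we change the kind of energy, and what does it do when we keep the geometries and change the method? Does the surrounding medium move it?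

We need a fixed setting before we write anything down. The setting, unless another is named: electronic energy, ωB97M-V/def2-TZVP//B3LYP-D3(BJ)/def2-SVP, the gas phase, with a barrier measured from the reactant at its lowest located minimum. The calculation gives a barrier that comes to 37.6 kcal/mol in electronic energy above the reactant at its lowest located minimum at ωB97M-V/def2-TZVP//B3LYP-D3(BJ)/def2-SVP in the gas phase.

Now we walk through the kinds of energy for this same saddle point, beginning from that bare electronic value. With the zero-point energy included, we write a barrier that comes to 35.5 kcal/mol in electronic energy with zero-point energy above the reactant at its lowest located minimum at ωB97M-V/def2-TZVP//B3LYP-D3(BJ)/def2-SVP in the gas phase. Enthalpy is the next entry on the board, and there we have a barrier that comes to 35.7 kcal/mol in enthalpy above the reactant at its lowest located minimum at ωB97M-V/def2-TZVP//B3LYP-D3(BJ)/def2-SVP in the gas phase. For free energy we note a barrier that comes to 35.3 kcal/mol in free energy (harmonic, 1 atm) above the reactant at its lowest located minimum at ωB97M-V/def2-TZVP//B3LYP-D3(BJ)/def2-SVP in the gas phase. With the low modes treated after Grimme, we have a barrier that comes to 35.3 kcal/mol in free energy (low modes after Grimme, 1 atm) above the reactant at its lowest located minimum at ωB97M-V/def2-TZVP//B3LYP-D3(BJ)/def2-SVP in the gas phase.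

A standard state names the reference concentration or pressure at which the free energy of each species is counted, and for a dissolved species that reference is a fixed molarity. Changing the standard state brings us to a barrier that comes to 35.3 kcal/mol in free energy (harmonic, 1 M) above the reactant at its lowest located minimum at ωB97M-V/def2-TZVP//B3LYP-D3(BJ)/def2-SVP in the gas phase, and with the Grimme treatment to a barrier that comes to 35.3 kcal/mol in free energy (low modes after Grimme, 1 M) above the reactant at its lowest located minimum at ωB97M-V/def2-TZVP//B3LYP-D3(BJ)/def2-SVP in the gas phase.

Now the geometries stay as they are and the method changes. On the geometries optimised at B3LYP-D3(BJ)/def2-SVP, the saddle point's and those of the minima on both sides, the barrier in electronic energy above the reactant at its lowest located minimum in the gas phase comes to 33.0 kcal/mol at B3LYP-D3(BJ)/def2-SVP, 34.0 kcal/mol at B3LYP/6-31G(d), 37.5 kcal/mol at M06-2X/6-311+G(d,p) and 37.6 kcal/mol at ωB97M-V/def2-TZVP. Set against the method of the geometries themselves, from B3LYP-D3(BJ)/def2-SVP to B3LYP/6-31G(d)//B3LYP-D3(BJ)/def2-SVP the barrier, counted from the reactant at its lowest located minimum, moves by 1.0 kcal/mol: the two values count as about the same; both barriers are in electronic energy in the gas phase. In the same comparison, from B3LYP-D3(BJ)/def2-SVP to M06-2X/6-311+G(d,p)//B3LYP-D3(BJ)/def2-SVP the barrier, counted from the reactant at its lowest located minimum, rises by 4.5 kcal/mol; both barriers are in electronic energy in the gas phase.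

Last on the list comes the surrounding medium. With one solvent, going from the gas phase to a conductor-like polarizable continuum model of acetonitrile at B3LYP-D3(BJ)/def2-SVP, in electronic energy, moves the barrier, counted from the reactant at its lowest located minimum, by 0.0 kcal/mol: the two values count as about the same, and going from the gas phase to the SMD (solvation model based on density) continuum model of acetonitrile at B3LYP-D3(BJ)/def2-SVP, in electronic energy, moves the barrier, counted from the reactant at its lowest located minimum, by 0.8 kcal/mol: the two values count as about the same. With the other solvent, going from the gas phase to a conductor-like polarizable continuum model of toluene at B3LYP-D3(BJ)/def2-SVP, in electronic energy, moves the barrier, counted from the reactant at its lowest located minimum, by 0.0 kcal/mol: the two values count as about the same, and going from the gas phase to the SMD (solvation model based on density) continuum model of toluene at B3LYP-D3(BJ)/def2-SVP, in electronic energy, moves the barrier, counted from the reactant at its lowest located minimum, by 0.7 kcal/mol: the two values count as about the same.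

Where does the step lead? The step has a -7.6 kcal/mol reaction energy in electronic energy between the minima at the two ends of the path at B3LYP-D3(BJ)/def2-SVP in the gas phase. It also has a -2.5 kcal/mol reaction energy in electronic energy between the minima at the two ends of the path at ωB97M-V/def2-TZVP//B3LYP-D3(BJ)/def2-SVP in the gas phase.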